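What does the transition state look like, and how high is the barrier, when `C[N:1]1[C:9](=[O:6])[C:2](=O)[CH:3]=[C:7]1C(C)(C)C` gives `C/N=C(/C=C=O)C(C)(C)C` and `[C-]#[O+]`?

The forecaster judged the two ring bonds of C9 to be unequal. It reasoned that C9-C2 would be weak because it would join two carbonyl carbons with dipole repulsion between them and nothing to stabilise it. It argued that N1-C9 would be shorter and stiffer because it would be an amide-type bond with lone-pair donation from nitrogen. The forecaster expected C9-C2 to be largely broken at the transition state, and it expected N1-C9 to be only moderately stretched there. The forecaster pictured the nitrogen lone pair beginning to turn toward C7 at that point. The forecaster reasoned that no new bond would join the former neighbours of C9. It concluded that the step would be driven by the bonds breaking and the pi system reorganising. The forecaster assumed that the step would be endothermic in electronic energy because two sigma bonds would be traded for one extra pi bond in the ketene and the triple bond of carbon monoxide. The forecaster concluded that such a bond-breaking step would have a late transition state. It inferred the height of the barrier from the same reasoning.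

As drawn, from left to right, this step is a loss of carbon monoxide from a pyrrole-2,3-dione to an imidoylketene.

As drawn, the ring holds five atoms: N1, C7, C3, C2 and C9. N1 carries the methyl group and C7 the tert-butyl group, while C2 and C9 each carry a carbonyl oxygen, O6 being the one on C9. N1-C9 and C9-C2 break, and C9 leaves with O6. N1-C7 rises to a double bond, C2-C3 rises to a double bond, C9-O6 rises to a triple bond, and C3-C7 drops to a single bond.

The ring bond to nitrogen comes up for inspection now. In the calculation the path begins with an N1-C9 distance of 1.40 Å at the reactant end of the path and reaches an N1-C9 distance of 2.11 Å at the transition state. The forecast of 1.70 Å for N1-C9 was 0.41 Å too short.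

The bond between the two carbonyl carbons starts from a C9-C2 distance of 1.56 Å at the reactant end of the path and stands at a C9-C2 distance of 2.37 Å at the transition state. For this bond, the forecast of 2.25 Å for C9-C2 was 0.12 Å too short, which counts as a hit.

The saddle point has a single imaginary frequency of 194i cm-1. In that mode, N1-C9 makes up 37% of the stretching of the two breaking bonds in the imaginary mode, and C9-C2 makes up 63% of the stretching of the two breaking bonds in the imaginary mode.

The bond orders are of Wiberg's kind, in the IAO basis and the charges are IAO charges, at B3LYP-D3(BJ)/def2-SVP. The two breaking bonds show an N1-C9 bond order of 0.32 at the transition state and a C9-C2 bond order of 0.18. Along the chain that stays, the saddle point has an N1-C7 bond order of 1.71, a C2-C3 bond order of 1.54 and a C3-C7 bond order of 1.14. The departing fragment has a C9-O6 bond order of 2.31. The charges run through 0.37 e on C9 at the reactant end of the path and 0.15 e on C9 at the transition state. Beside them stand -0.17 e on N1 at the reactant end of the path and -0.24 e on N1 at the transition state. The third pair is 0.31 e on C2 at the reactant end of the path and 0.45 e on C2 at the transition state.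

N1-C9 has covered 74% of the way to its product bond order, and C9-C2 has covered 79% of the way to its product bond order. On average the two breaking bonds stand at 76% of their change in bond order. Along the path the bonds change in one stage. As to the position of the saddle point, the blind forecast that the transition state would be late holds: the saddle point is late.

That leaves the energy. Unless something else is named, an energy here is an electronic energy at ωB97M-V/def2-TZVP on geometries from B3LYP-D3(BJ)/def2-SVP in the gas phase, and a barrier is counted from the minimum at the reactant end of the path. The step carries a 32.7 kcal/mol reaction energy in electronic energy between the minima at the two ends of the path at ωB97M-V/def2-TZVP//B3LYP-D3(BJ)/def2-SVP in the gas phase. For the saddle point itself the calculation gives a barrier of 46.4 kcal/mol in electronic energy above the minimum at the reactant end of the path at ωB97M-V/def2-TZVP//B3LYP-D3(BJ)/def2-SVP in the gas phase. The blind forecast of 40.0 kcal/mol for the barrier in electronic energy above the minimum at the reactant end of the path at ωB97M-V/def2-TZVP//B3LYP-D3(BJ)/def2-SVP in the gas phase was 6.4 kcal/mol too low.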